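How far along its path does the saddle point of this reaction lie, and where does that place the step among others of its class? Begin at the reactant end of the path, before any bond has started to change. The reaction as drawn is `O=c1o[cH:1][c:7](Cl)[cH:5][cH:6]1.CS[C:3]#[CH:9]>>CS[C:3]1=[CH:9][C@@H:6]2C(=O)O[C@H:1]1[C:7](Cl)=[CH:5]2`. The step drawn here, read from left to right, is a Diels-Alder reaction of a 2-pyrone with an alkyne.

The pyrone is a six-membered ring of five carbons and one oxygen. Its ring oxygen is bonded to C1 and to a carbonyl carbon, and that carbonyl carbon is bonded to C6. The rest of the ring runs from C1 to C7, from C7 to C5, and from C5 to C6. As drawn, C6-C5 and C7-C1 are the double bonds of the diene, joined through the single bond C5-C7. C1 and C6 are the two ends of this diene, and each bears one hydrogen. C1 has the ring oxygen next to it, and C6 has the carbonyl carbon next to it. C7, the inner diene carbon bonded to C1, bears the chlorine atom, and C5 bears a hydrogen.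

The other partner is a terminal alkyne. Its carbon C3 bears a methylthio group through the sulfur atom, and its carbon C9 bears a hydrogen.

Two bonds form. C6-C9 joins the hydrogen-bearing alkyne carbon to the diene end next to the carbonyl carbon. C1-C3 joins the sulfur-bearing alkyne carbon to the diene end next to the ring oxygen. No bond breaks in the step as drawn. C9-C3 goes from a triple to a double bond, and the methylthio group stays on C3. C6-C5 drops to a single bond, C7-C1 drops to a single bond, and C5-C7 rises to a double bond, so the chlorine atom stands on a carbon of that double bond in the product. C1, C3, C9, C6, C5 and C7 now make up a carbocyclic ring. The ester group stays whole and bridges this ring, with its carbonyl carbon on C6 and its oxygen on C1. The product thus holds two carbon-carbon double bonds, one bearing the methylthio group and the other the chlorine atom.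

At B3LYP-D3(BJ)/def2-SVP in the gas phase: electronic energies, counted from the complex of the two partners; a bond's progress is the share made of its change in Wiberg bond order between the path's two ends. 22.2 kcal/mol is the barrier, -35.4 kcal/mol the reaction energy. The saddle point has C6-C9 at 2.24 Å (bond order 0.32) and C1-C3 at 2.26 Å (bond order 0.31). 32%: so far, on the mean, the two forming bonds have come at the saddle point; over 375 steps of the class, computed alike, the median is 33%, and the middle eight tenths run from 31% to 34%: this step lies at the lower edge of that span, within a point of its end. Up to a reaction energy of -32.2 kcal/mol, their median, these steps make up the more downhill half, with saddle points at a median of 32%; the other half at 34%: in this class the bonds have come less far at the saddle points of the more downhill steps; this step is of the more downhill half. The 167 classes computed alike, cut in three by their median reaction energies: in the most downhill third (-107.9 kcal/mol to -35.0 kcal/mol) the classes' saddle points lie at a median of 26%, in the middle third at 39%, in the third at the uphill end (-7.8 kcal/mol to +38.4 kcal/mol) at 51%; this step's class, at -32.2 kcal/mol, is of the middle third; for related steps textbooks know this direction, the more downhill the earlier the saddle point, as the Hammond postulate. Eight of ten or more of the steps of this step's class keep within 2 points of its median; allow for as much on a next step of the class; less far the more downhill that next step is.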